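`[H]/N=[C:4](N)\[C:7](C)=[C:6](\C)[CH:2]=O`

Which bonds have to be made and broken among C2, C4, C6 and C7 in `[H]/N=[C:4](N)\[C:7](C)=[C:6](\C)[CH:2]=O>>C[C:6]#[C:7]C.[H]/N=[C:4](/N)[CH:2]=O`? All of this is one reaction step. By its class are meant the steps of two public data sets, computed anew, that share its pattern of bonds formed, broken and changed in order between the same elements.

The reactant is an open chain with a carbon-carbon double bond, C7-C6, at its centre, and all four positions on that double bond are taken. C7 bears a methyl group and C4, the carbon of an amidine group: C4 carries an amino group and a double bond to a nitrogen that has one hydrogen. C6 bears the second methyl group and C2, the carbon of an aldehyde group, with its one hydrogen and its double bond to oxygen. As drawn, C4 and C2 stand on the same side of the double bond, and the two methyl groups stand on the opposite side from each other's neighbours in the same way, on one side together. The hydrogen on the imine nitrogen stands on the side of C7.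

C4-C7 breaks and C6-C2 breaks, so the amidine group and the aldehyde group both leave the chain. C4-C2 forms, a new bond between those two groups. C7-C6 rises to a triple bond. At the saddle point the reacting atoms C4, C7, C6 and C2 form a ring of four atoms. The amino group, the oxygen on C2, the hydrogen on C2 and both methyl groups keep their bonds throughout. Two molecules come out: an alkyne with a methyl group on each end, and a small molecule in which C4 bears the aldehyde carbon directly, with the imine hydrogen now on the side of C2.

The geometries come from B3LYP-D3(BJ)/def2-SVP; the barriers, electronic energies in the gas phase, count from the minimum at the reactant end of the path. At M06-2X/def2-TZVP this step's barrier is 86.5 kcal/mol, at ωB97M-V/def2-TZVP 87.6 kcal/mol: a move by +1.1 kcal/mol. The 64 steps of its class computed alike show -0.1 kcal/mol in the median for that change, eight of ten between -2.3 kcal/mol and +1.7 kcal/mol: this step lies inside that span. Between M06-2X/def2-TZVP and ωB97M-V/def2-TZVP the class's median move is small, -0.1 kcal/mol: on a next step of this class computed alike it is the allowance that counts: 2.2 kcal/mol around the barrier at M06-2X/def2-TZVP with the median added, as in eight of ten or more of these steps. On this step itself 86.5 kcal/mol with the median added gives 86.4 kcal/mol, 1.2 kcal/mol from the 87.6 kcal/mol at ωB97M-V/def2-TZVP: within that allowance; taken as it is, the barrier at M06-2X/def2-TZVP misses that at ωB97M-V/def2-TZVP by 1.1 kcal/mol; this step is one of the 64 steps counted.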